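The forecaster could see the drawing of the reaction, the bonds that change, the level and the medium. What it could not see was any energy or any length from the calculation. The drawing is `O=c1c(CCCC)c(c2cnc[n:6]c2n1-c1ccccc1)O.[CH2:1](C=C)[Br:4]>>[n+:6]1([CH2:1]C=C)c2c(c(O)c(c(=O)n2-c2ccccc2)CCCC)cnc1.[Br-:4]`.

In kind, the step is an SN2 attack on an alkyl halide by the ring nitrogen of a pyridine-type ring.

The substrate is a fused bicycle that carries a butyl group, a hydroxyl group, a carbonyl group and a phenyl group on nitrogen. In the drawing N6-C1 forms and C1-Br4 breaks, so two neutral reactants give a cation and a bromide anion.

The forecaster reasoned that only the attraction within the developing ion pair would stabilise that charge. The forecaster expected a late transition state. The forecaster thought the vinyl group beside C1 would soften the transition state. The forecaster judged bromide a decent leaving group. On the nitrogen side, the forecaster reasoned that the second ring nitrogen and the fused carbonyl would make N6 a weak base by pulling electron density away. The forecaster argued that the neighbouring lactam nitrogen would donate into the ring, and that the large bicyclic system would spread the positive charge. The forecaster thought the phenyl group near N6 would cost some energy. The forecaster assumed the barrier in free energy would lie close to the electronic one. For the geometry, the forecaster expected C1-Br4 to be stretched well beyond its normal length, and it expected N6-C1 to be fairly short. The forecaster thought the allyl group and the phenyl group would keep N6-C1 slightly long.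

Now for the energy. Gas-phase free energy (Grimme's treatment of low modes, 1 atm and 298 K) is meant, counted from the complex of both partners, where nothing else is named. The neural network potential OrbMol v2 provided energies and coordinates. For this step the computation gives a barrier of 42.5 kcal/mol. The blind forecast of 26.0 kcal/mol for the barrier ended up 16.5 kcal/mol too low. A single starting conformer underlies the barrier.

Next comes the transition state itself. Bond orders (Wiberg) and charges come from GFN2-xTB. The two changing bonds show a bond order of 0.50 for N6-C1 in the transition state and a bond order of 0.30 for C1-Br4. The substrate has given up charge at the saddle point, and the allyl bromide has taken up charge at the transition state.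

What about the bond that breaks? The calculation finds C1-Br4 at 1.96 Å at the path's reactant end, against C1-Br4 measuring 2.71 Å in the transition state. The guess of 2.50 Å for C1-Br4 proved 0.21 Å too short.

Then the bond that forms. Its computed lengths are N6-C1 measuring 1.50 Å at the end of the path and N6-C1 measuring 1.86 Å in the transition structure. The forecast of 2.05 Å for N6-C1 turned out 0.19 Å too long. The potential approximates ωB97M-V in def2-TZVPD.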